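Take the structures as drawn: `CC[C:3]#[N+:1][CH2-:8].C/[N:9]=[CH:2]/CC(F)(F)F>>CC[C:3]1=[N:1][CH2:8][N:9](C)[C@@H:2]1CC(F)(F)F`. In `[CH2-:8][N+:1]#[C:3]CC`, C3 carries an ethyl group and is triply bonded to N1, which bears the positive charge, and N1 is joined to C8, a methylene end with the negative charge. In `C/[N:9]=[CH:2]/CC(F)(F)F`, N9 carries a methyl group and is doubly bonded to C2. C2 carries one hydrogen and a methylene group, and that methylene group holds the trifluoromethyl group. Two bonds have to form: C3-C2 closes one side of the new ring, and C8-N9 closes the other. C2-N9 drops to a single bond, and C3-N1 drops to a double bond. The product holds a five-membered ring. As drawn, from left to right, this step is a 1,3-dipolar cycloaddition of a nitrile ylide to an imine.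

The drawing tells us which bonds change and says nothing of what the change costs, and that has to come from the calculation. What must be known? How high is the barrier? Counted from where? Does the figure stay put when the level or the medium changes?

A barrier is an energy difference, and an energy difference needs two ends and a method. Here, what follows is electronic energy at ωB97M-V/def2-TZVP on geometries from B3LYP-D3(BJ)/def2-SVP in the gas phase wherever nothing else is named, with each barrier counted from the separated molecules. On that convention, the step has to cross a 4.8 kcal/mol barrier in electronic energy above the separated molecules at ωB97M-V/def2-TZVP//B3LYP-D3(BJ)/def2-SVP in the gas phase.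

The separated molecules are one starting point. The complex of the two partners is another, and from it the same saddle point carries a 10.3 kcal/mol barrier in electronic energy above the complex of the two partners at ωB97M-V/def2-TZVP//B3LYP-D3(BJ)/def2-SVP in the gas phase. How far apart do the two zeros lie on the level used for the geometries? Counted from the complex of the two partners the barrier in electronic energy at B3LYP-D3(BJ)/def2-SVP in the gas phase is 7.4 kcal/mol higher than counted from the separated molecules. Keep basis-set superposition in mind: with a double-zeta basis, partners that sit close use each other's basis functions, so the complex and the saddle point both come out a few kcal/mol too low relative to the separated molecules.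

Back to the count from the separated molecules: what does each level make of the same structures? Side by side, on the geometries optimised at B3LYP-D3(BJ)/def2-SVP, the saddle point's and those of the minima on both sides, the barrier in electronic energy above the separated molecules in the gas phase comes to 2.5 kcal/mol at B3LYP-D3(BJ)/def2-SVP, 4.3 kcal/mol at B3LYP-D3(BJ)/def2-TZVP, 4.5 kcal/mol at ωB97X-D/def2-SVP and 4.8 kcal/mol at ωB97M-V/def2-TZVP. And taken one change at a time? Set against B3LYP-D3(BJ)/def2-SVP, B3LYP-D3(BJ)/def2-TZVP//B3LYP-D3(BJ)/def2-SVP raises the barrier, counted from the separated molecules, by 1.8 kcal/mol, both in electronic energy in the gas phase. Next, set against B3LYP-D3(BJ)/def2-SVP, ωB97X-D/def2-SVP//B3LYP-D3(BJ)/def2-SVP raises the barrier, counted from the separated molecules, by 2.0 kcal/mol, both in electronic energy in the gas phase.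

A sceptic still has one thing to ask: does the barrier move once something surrounds the molecules? Going from the gas phase to a conductor-like polarizable continuum model of acetonitrile at B3LYP-D3(BJ)/def2-SVP, in electronic energy, moves the barrier, counted from the separated molecules, by 0.8 kcal/mol, which counts as about the same, and going from the gas phase to the SMD (solvation model based on density) continuum model of acetonitrile at B3LYP-D3(BJ)/def2-SVP, in electronic energy, raises the barrier, counted from the separated molecules, by 1.2 kcal/mol. Then the second medium: going from the gas phase to a conductor-like polarizable continuum model of toluene at B3LYP-D3(BJ)/def2-SVP, in electronic energy, moves the barrier, counted from the separated molecules, by 0.5 kcal/mol, which counts as about the same, and going from the gas phase to the SMD (solvation model based on density) continuum model of toluene at B3LYP-D3(BJ)/def2-SVP, in electronic energy, moves the barrier, counted from the separated molecules, by 1.0 kcal/mol, which counts as about the same.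

Where does the step lead, once the ring has closed? The step has a -62.4 kcal/mol reaction energy in electronic energy between the minima at the two ends of the path at ωB97M-V/def2-TZVP//B3LYP-D3(BJ)/def2-SVP in the gas phase. It also has a -55.7 kcal/mol reaction energy in electronic energy between the minima at the two ends of the path at B3LYP-D3(BJ)/def2-SVP in the gas phase.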